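Start with the drawing: `CC[N:3]=[N+:8]=[N-:2].FC(F)(F)OC[C:7]#[CH:5]>>CC[n:3]1[n:8][n:2][c:7](COC(F)(F)F)[cH:5]1`. Ethyl azide `CC[N:3]=[N+:8]=[N-:2]` adds across a terminal alkyne. N3, the nitrogen with the ethyl group, forms a new bond to C5, and N2 at the far end of the azide forms a new bond to C7. C5 carries a hydrogen and C7 carries the side chain, so the one change in this pair sits on the chain hanging off a reacting carbon. In the trifluoromethoxy member, `[CH:5]#[C:7]COC(F)(F)F`, one methylene stands between C7 and the oxygen that bears the trifluoromethyl group. In the acetoxymethyl member, `[CH:5]#[C:7]CCOC(C)=O`, two methylenes stand between C7 and the ester oxygen.

The forecaster reasoned that an ester oxygen two methylenes away from C7 would pull weakly on the triple bond. The forecaster expected a stronger pull from the trifluoromethoxy group one methylene away, and it reasoned that this should lower the alkyne's empty orbital. An azide giving electrons to such an alkyne should reach the transition state at a smaller electronic penalty. The forecaster concluded that the trifluoromethoxy member would have the lower barrier, and that the gap would be small.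

The setting, unless another is named: electronic energy, ωB97M-V/def2-TZVP//B3LYP-D3(BJ)/def2-SVP, the gas phase, with a barrier measured from the separated molecules. The blind forecast that the trifluoromethoxy member would have the lower barrier holds: the barrier in electronic energy above the separated molecules at ωB97M-V/def2-TZVP//B3LYP-D3(BJ)/def2-SVP in the gas phase for the acetoxymethyl member, 18.7 kcal/mol, is higher than that for the trifluoromethoxy member, 16.6 kcal/mol. On the size of the gap, the blind forecast of 1.2 kcal/mol for the gap by which the trifluoromethoxy member would lie below the other, both barriers taken in electronic energy above the separated molecules at ωB97M-V/def2-TZVP//B3LYP-D3(BJ)/def2-SVP in the gas phase, came out 0.9 kcal/mol too small, which counts as a hit. Put as one difference, the barrier in electronic energy above the separated molecules at ωB97M-V/def2-TZVP//B3LYP-D3(BJ)/def2-SVP in the gas phase of the acetoxymethyl member lies 2.1 kcal/mol above that of the trifluoromethoxy member.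

Now the two transition states, one bond at a time. In each, the reacting atoms form a ring of five atoms. By bond order is meant the Wiberg bond order in the IAO basis, by charge the IAO charge, at B3LYP-D3(BJ)/def2-SVP. The side chain stands on C7. The bond to ask about next is N2-C7. N2-C7 at the transition state of the acetoxymethyl member, 2.21 Å, is shorter than that bond at the transition state of the trifluoromethoxy member, 2.26 Å. For the other new bond and the two nitrogens, the two members are about the same in the N3-C5 distance, the charge on N3 and the charge on N2, all at the transition state.

Inside each member the two new bonds can be set against each other. N3-C5 at the transition state of the trifluoromethoxy member, 2.14 Å, is shorter than N2-C7, 2.26 Å, and at the transition state of the trifluoromethoxy member, N3-C5 and N2-C7 are about equally far along. N3-C5 at the transition state of the acetoxymethyl member, 2.15 Å, is shorter than N2-C7, 2.21 Å, and N3-C5 and N2-C7 are about equally far along at the transition state of the acetoxymethyl member. At the terminal carbon, the charge on C5 at the transition state of the acetoxymethyl member, -0.21 e, is more negative than that at the transition state of the trifluoromethoxy member, -0.18 e. As for the position along the path, the transition state is early in both members.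

The step ends at the closed ring, drawn here for the trifluoromethoxy member as `CCn1cc(COC(F)(F)F)nn1` and for the acetoxymethyl member as `CCn1cc(CCOC(C)=O)nn1`. The reaction energy in electronic energy between the separate, relaxed molecules of the two sides at ωB97M-V/def2-TZVP//B3LYP-D3(BJ)/def2-SVP in the gas phase for the trifluoromethoxy member, -78.7 kcal/mol, is lower than that for the acetoxymethyl member, -76.7 kcal/mol. As a second reading of the barriers, the barrier in electronic energy above the separated molecules at B3LYP-D3(BJ)/def2-SVP in the gas phase for the trifluoromethoxy member, 11.1 kcal/mol, and that for the acetoxymethyl member, 12.1 kcal/mol, are about the same.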